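An allyl group on boron and a carbonyl group bearing an ethyl chain stand opposite each other in `C1CO[B:7]([CH2:4][CH:3]=[CH2:9])O1.CC[CH:2]=[O:6]>>CC[C@H:2]([CH2:9][CH:3]=[CH2:4])[O:6][B:7]1OCCO1`. The step drawn here, read from left to right, is an allylboration of an aldehyde.

What surrounds boron? In `[CH2:9]=[CH:3][CH2:4][B:7]1OCCO1`, B7 belongs to a five-membered ring of boron, two oxygen atoms and two methylene carbons. Both ring oxygens are bonded to B7, and its third bond goes to C4, the methylene carbon of the allyl group.

What does the rest of the allyl group hold? C4 is joined to C3, a carbon bearing one hydrogen. C3 is joined by the double bond to C9, the methylene end of the chain.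

And the other molecule? `CC[CH:2]=[O:6]` is propanal. Its carbonyl carbon, C2, carries one hydrogen and the ethyl group, and is joined by the double bond to O6.

Which bonds are new? Two bonds form. C9-C2 joins the methylene end of the allyl group to the carbonyl carbon, and B7-O6 joins boron to the carbonyl oxygen.

Which bonds are lost or changed? C4-B7 breaks, and the allyl group leaves boron. C9-C3 drops to a single bond, C3-C4 rises to a double bond, and O6-C2 drops to a single bond.

What shape do the reacting atoms take at the saddle point? There C2, O6, B7, C4, C3 and C9 form a ring of six atoms, a boat.

What does the product hold? In `[CH2:4]=[CH:3][CH2:9][C@@H:2](CC)[O:6][B:7]1OCCO1`, C2 is a stereocentre bearing hydrogen, the ethyl group, O6 and the new allyl chain through C9. B7 bears three oxygen atoms, with its five-membered ring intact, and C4 is the methylene end of the new double bond.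

Electronic energies in the gas phase, barriers from the separated molecules; both levels on geometries from B3LYP-D3(BJ)/def2-SVP.

At B3LYP/def2-SVP this step's barrier is 14.9 kcal/mol, at B3LYP-D3(BJ)/def2-SVP 6.6 kcal/mol: a move by -8.3 kcal/mol. The class's own record, 56 steps computed alike: a median move of -9.0 kcal/mol, eight of ten from -10.0 kcal/mol to -7.9 kcal/mol: this step lies inside that span. In eight of ten or more of these steps the class's median, added to the barrier at B3LYP/def2-SVP, gave the barrier at B3LYP-D3(BJ)/def2-SVP to within 1.1 kcal/mol: on a next step of the class computed alike allow for that much. This step's own sum, 5.9 kcal/mol, misses its barrier at B3LYP-D3(BJ)/def2-SVP by 0.7 kcal/mol: within the allowance.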